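`c1cc([C:2]#[N+:9][CH-:6]/[CH:1]=[CH:8]\[CH3:5])ccn1`

Let us start with what is drawn. The pyridine ring stands on C2, the nitrile carbon. Its neighbour N9 carries the formal plus charge, and the next atom, C6, carries the formal minus charge. C6 is joined to C1, C1 to C8 by a double bond, and C8 holds the methyl group, C5, with H5 among its hydrogens.

As drawn, the step reads `c1cc([C:2]#[N+:9][CH-:6]/[CH:1]=[CH:8]\[CH3:5])ccn1>>c1cc(/[CH:2]=[N:9]/[CH:6]=[CH:1]\[CH:8]=[CH2:5])ccn1`. As drawn, from left to right, this step is a [1,6] shift of hydrogen from a methyl group, cis to the dipole on the far carbon of the vinyl group, to the nitrile carbon of a C-vinyl nitrile ylide, giving a 2-azatriene. H5-C5 breaks and H5-C2 forms. In the same step, C5-C8 rises to a double bond, C1-C6 rises to a double bond, C8-C1 drops to a single bond, and C2-N9 drops from a triple to a double bond.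

How high is the saddle point of this hydrogen shift? And which number do we mean when we say "the barrier", given that one saddle point can be quoted in several ways?

We need a convention on the board. Unless something else is named, an energy here is an electronic energy at ωB97M-V/def2-TZVP on geometries from B3LYP-D3(BJ)/def2-SVP in the gas phase and a barrier is counted from the reactant at its lowest located minimum. On that footing, the calculation gives a 13.9 kcal/mol barrier at ωB97M-V/def2-TZVP//B3LYP-D3(BJ)/def2-SVP in the gas phase, in electronic energy, above the reactant at its lowest located minimum.

Now we bring in the vibrations, one term at a time. With the zero point included, we have a 12.0 kcal/mol barrier at ωB97M-V/def2-TZVP//B3LYP-D3(BJ)/def2-SVP in the gas phase, in electronic energy with zero-point energy, above the reactant at its lowest located minimum. Enthalpy is the next entry, and there we find an 11.0 kcal/mol barrier at ωB97M-V/def2-TZVP//B3LYP-D3(BJ)/def2-SVP in the gas phase, in enthalpy, above the reactant at its lowest located minimum. Free energy comes next, as a 14.5 kcal/mol barrier at ωB97M-V/def2-TZVP//B3LYP-D3(BJ)/def2-SVP in the gas phase, in free energy (harmonic, 1 atm), above the reactant at its lowest located minimum.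

The soft vibrations deserve a word. The treatment of low modes after Grimme gives each vibration an entropy between that of a harmonic oscillator and that of a free rotor, nearer the rotor the softer the vibration, while zero-point energy and enthalpy stay harmonic. In that treatment, the step has a 13.7 kcal/mol barrier at ωB97M-V/def2-TZVP//B3LYP-D3(BJ)/def2-SVP in the gas phase, in free energy (low modes after Grimme, 1 atm), above the reactant at its lowest located minimum. Seen at the level of the geometries, going from electronic energy to free energy (low modes after Grimme, 1 atm) at B3LYP-D3(BJ)/def2-SVP in the gas phase moves the barrier, counted from the reactant at its lowest located minimum, by 0.2 kcal/mol: the two values count as about the same.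

What about the standard state? The harmonic treatment gives a 14.5 kcal/mol barrier at ωB97M-V/def2-TZVP//B3LYP-D3(BJ)/def2-SVP in the gas phase, in free energy (harmonic, 1 M), above the reactant at its lowest located minimum, and the low-mode treatment gives a 13.7 kcal/mol barrier at ωB97M-V/def2-TZVP//B3LYP-D3(BJ)/def2-SVP in the gas phase, in free energy (low modes after Grimme, 1 M), above the reactant at its lowest located minimum.

From where do we count? So far our zero is the one named at the outset. The minimum at the reactant end of the path is a starting point of its own. The step then shows a 12.5 kcal/mol barrier at ωB97M-V/def2-TZVP//B3LYP-D3(BJ)/def2-SVP in the gas phase, in electronic energy, above the minimum at the reactant end of the path.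

Where does the step lead? It ends at `C=C/C=C\N=C\c1ccncc1`. The step has a -18.3 kcal/mol reaction energy at B3LYP-D3(BJ)/def2-SVP in the gas phase, in electronic energy, between the minima at the two ends of the path. It shows a -24.3 kcal/mol reaction energy at ωB97M-V/def2-TZVP//B3LYP-D3(BJ)/def2-SVP in the gas phase, in electronic energy, between the minima at the two ends of the path.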